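Which bonds have to break in `C/C(OC(C)C)=[C:7]1/[CH2:2][C:5](=O)[O:6]1>>CC(OC(C)C)=[C:7]=[O:6].O=[C:5]=[CH2:2]`, which ones change, and what is each molecule on the two sides of the arrow?

As drawn, from left to right, this step is a [2+2] cycloreversion of a 4-alkylidene beta-lactone to two ketenes.

Two bonds have to break, C2-C7 and C5-O6. Two others are drawn single on the left and double on the right: C2-C5 rises to a double bond, and O6-C7 rises to a double bond. The reactant, `C/C(OC(C)C)=[C:7]1/[CH2:2][C:5](=O)[O:6]1`, is one molecule, built on a four-membered ring of three carbons and one oxygen. Of the labelled atoms, C2 is a methylene carbon and C5 bears a carbonyl oxygen, drawn outside the ring. C7 bears an exocyclic double bond to a carbon that carries a methyl group and an isopropoxy group. The product side holds two molecules. One, `CC(OC(C)C)=[C:7]=[O:6]`, is the ketene with C7 as its central carbon and O6 as its oxygen. The other, `O=[C:5]=[CH2:2]`, is the unsubstituted ketene, with C5 as its central carbon and C2 as its methylene end. The carbonyl oxygen on C5 is the oxygen of this second ketene. C2 has C5 as its one carbon partner on the product side, and O6 has C7 as its one partner.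

Energies, geometries and harmonic frequencies alike come from B3LYP-D3(BJ)/def2-SVP, gas phase; the class is one in which one molecule becomes two; for both reaction energies the reactant side's energy is taken off the product side's: a difference between the separate, relaxed molecules of the two sides; free energies are for ideal gases at 298.15 K, each species at 1 atm. The electronic reaction energy of this step, 37.7 kcal/mol, becomes 20.1 kcal/mol in free energy: the correction amounts to -17.6 kcal/mol. -13.9 kcal/mol is the entropy term by itself: splitting one molecule into two trades vibration for translation and rotation; the rest of the correction, -3.7 kcal/mol, is zero-point energy and thermal enthalpy. Taking every class together, over 8,144 computed steps in which one molecule becomes two, none larger than 24 non-hydrogen atoms, -15.1 kcal/mol is the median correction, and from -17.1 kcal/mol to -13.3 kcal/mol lie four in five; where no class is known, take 15.1 kcal/mol off the electronic reaction energy and keep a margin of 2.0 kcal/mol. That margin comes from the steps counted, most of which lose a small molecule, and does not hold for every class: many steps that split a molecule take off about 18 kcal/mol. -17.2 kcal/mol is the median correction of 54 counted steps of this one class; four in five of them lie from -17.7 kcal/mol to -16.9 kcal/mol; this step lies inside that range. To estimate the reaction energy in free energy of a further step of this class, take 17.2 kcal/mol off its electronic reaction energy and allow 0.5 kcal/mol, as far as that range reaches from the median; both margins are on the correction between the two kinds of energy, neither on the level's own error. The coarser rule, worked on this step, gives 22.6 kcal/mol where the calculation has 20.1 kcal/mol: 2.5 kcal/mol apart, outside the coarser rule's margin of 2.0 kcal/mol. With the class's median instead, 37.7 kcal/mol less 17.2 kcal/mol makes 20.5 kcal/mol, 0.4 kcal/mol away from the computed 20.1 kcal/mol, inside the class's margin of 0.5 kcal/mol; of the two the class's rule lands nearer.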